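`C[N-:8][N+:1]#[C:5]c1ccc([N+](=O)[O-])cc1.C[N:7]=[CH2:9]`

Two bonds have to be made in this case, C5-N7 and N8-C9, and the drawing marks none as broken: `C[N-:8][N+:1]#[C:5]c1ccc([N+](=O)[O-])cc1.C[N:7]=[CH2:9]>>C[N:8]1[N:1]=[C:5](c2ccc([N+](=O)[O-])cc2)[N:7](C)[CH2:9]1`. As drawn, from left to right, this step is a 1,3-dipolar cycloaddition of a nitrile imine to an imine. The discussion can start from what the structures show by themselves. In `C[N-:8][N+:1]#[C:5]c1ccc([N+](=O)[O-])cc1` the reacting part is the chain of three atoms N8, N1 and C5: N8 carries a methyl group and the negative formal charge, N1 carries the positive formal charge, and C5 bears a benzene ring with a nitro group para to it. In `[CH2:9]=[N:7]C` a double bond joins N7, which carries a methyl group, to C9, a methylene end. C5 is to be joined to N7 and N8 to C9, so a new ring closes. The drawn product `C[N:8]1[CH2:9][N:7](C)[C:5](c2ccc([N+](=O)[O-])cc2)=[N:1]1` has a ring of five atoms. Its ring runs from N1 through C5, N7, C9 and N8 back to N1. In that ring C5-N1 is drawn as a double bond where the starting structure has a triple bond, and N7-C9 drops to a single bond.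

The energy of this change and the sequence of the two new bonds are open questions, and for these the discussion turns to the calculation. The conventions come next. What follows is electronic energy at B3LYP-D3(BJ)/def2-SVP in the gas phase, with each barrier counted from the complex of the two partners, wherever nothing else is named. For the bonds, the bond orders are of Wiberg's kind, in the IAO basis.

Where on the path does the transition state lie? The transition state is reached at 19% of the stretch of the path in which the bonds change. C5, N7, N8 and C9 are the atoms to look at there. For these atoms, at 19% of the stretch of the path in which the bonds change, the electronic energy at B3LYP-D3(BJ)/def2-SVP in the gas phase is 6.0 kcal/mol above the complex of the two partners, with C5-N7 at 2.14 Å (bond order 0.25), N8-C9 at 2.60 Å (0.12). The calculation gives a barrier of 6.0 kcal/mol above the complex of the two partners, in electronic energy at B3LYP-D3(BJ)/def2-SVP in the gas phase. Beside it stands a barrier of 7.6 kcal/mol above the complex of the two partners, in electronic energy at ωB97M-V/def2-TZVP//B3LYP-D3(BJ)/def2-SVP in the gas phase. How far have the bond changes come at this saddle point?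
Judged by how far the bond changes have come at the transition state, 17% on average (under 40% early, over 60% late), the transition state is early; the per cent of the stretch says where it lies on the way, which is another measure.

Do C5-N7 and N8-C9 change together or one after the other? Along the path C5-N7 changes before N8-C9. For the two bonds separately, C5-N7 reaches half of its change at 31% of the stretch of the path in which the bonds change, and N8-C9 reaches half of its change at 71% of that stretch. As for the form of the path, the path runs in two stages through a single transition state, with no minimum between them.

C5-N7 and N8-C9 are the bonds to read once more. At 98% of the stretch of the path in which the bonds change, the electronic energy at B3LYP-D3(BJ)/def2-SVP in the gas phase is 44.5 kcal/mol below the complex of the two partners, with C5-N7 at 1.43 Å (bond order 1.03), N8-C9 at 1.53 Å (0.93). At 98% of that stretch the path is not yet at its end: the energy there lies 9.3 kcal/mol above the minimum at the product end of the path. The step has a reaction energy that comes to -53.8 kcal/mol between the minima at the two ends of the path, in electronic energy at B3LYP-D3(BJ)/def2-SVP in the gas phase.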